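I start with what is drawn. The dipole is `[N-:6]=[N+:5]=[CH:1]c1ccc(Cl)cc1`: C1 carries one hydrogen and the para-chlorophenyl ring, then come N5 and the terminal N6. The partner is `C[C:7]1=[CH:2]C1`, a three-membered ring whose double bond joins C7, which bears the methyl group, and C2, which bears a hydrogen. Two bonds form: C1-C7 forms and N6-C2 forms. At the transition state the reacting atoms make a ring of five atoms. The product `C[C@]12C[C@H]1N=N[C@@H]2c1ccc(Cl)cc1` keeps the three-membered ring, now fused to the new ring.

How high is the climb? The forecaster reasoned that the small ring would begin to relax as its two alkene carbons pyramidalize. It thought the diazo compound should be a reactive dipole. The forecaster argued that the aryl group on the dipole would stabilize it and push the barrier up slightly. The forecaster expected the methyl group to add a small cost to the barrier. For the reaction energy, the forecaster reasoned that a weak pi bond and a dipole would be traded for two sigma bonds. It expected a strong release of energy.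

Now I need a convention: energies are given in electronic energy at ωB97M-V/def2-TZVP//B3LYP-D3(BJ)/def2-SVP in the gas phase, unless something else is named, and a barrier is counted from the separated molecules. The saddle point comes out with an 11.4 kcal/mol barrier in electronic energy above the separated molecules at ωB97M-V/def2-TZVP//B3LYP-D3(BJ)/def2-SVP in the gas phase. On the height of the step, the blind forecast of 8.0 kcal/mol for the barrier in electronic energy above the separated molecules at ωB97M-V/def2-TZVP//B3LYP-D3(BJ)/def2-SVP in the gas phase came out 3.4 kcal/mol too low. The two sides are separated by a -59.9 kcal/mol reaction energy in electronic energy between the separate, relaxed molecules of the two sides at ωB97M-V/def2-TZVP//B3LYP-D3(BJ)/def2-SVP in the gas phase. The blind forecast of -52.0 kcal/mol for the reaction energy in electronic energy between the separate, relaxed molecules of the two sides at ωB97M-V/def2-TZVP//B3LYP-D3(BJ)/def2-SVP in the gas phase came out 7.9 kcal/mol too high.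

I go on through the kinds of energy. Vibrations come in: going from electronic energy to electronic energy with zero-point energy at B3LYP-D3(BJ)/def2-SVP in the gas phase raises the barrier, counted from the separated molecules, by 1.2 kcal/mol. Next, going from electronic energy to enthalpy at B3LYP-D3(BJ)/def2-SVP in the gas phase moves the barrier, counted from the separated molecules, by 0.6 kcal/mol, which counts as about the same. With free energy I arrive at a 25.4 kcal/mol barrier in free energy (harmonic, 1 atm) above the separated molecules at ωB97M-V/def2-TZVP//B3LYP-D3(BJ)/def2-SVP in the gas phase.

The soft vibrations deserve a second look. After Grimme, each vibration's entropy is placed between that of a harmonic oscillator and that of a free rotor, closer to the rotor the softer the vibration is, while zero-point energy and enthalpy stay harmonic. Treated this way, the same saddle point has a 26.1 kcal/mol barrier in free energy (low modes after Grimme, 1 atm) above the separated molecules at ωB97M-V/def2-TZVP//B3LYP-D3(BJ)/def2-SVP in the gas phase. I change the standard state and find a 24.2 kcal/mol barrier in free energy (low modes after Grimme, 1 M) above the separated molecules at ωB97M-V/def2-TZVP//B3LYP-D3(BJ)/def2-SVP in the gas phase. With harmonic modes at that standard state, the calculation gives a 23.5 kcal/mol barrier in free energy (harmonic, 1 M) above the separated molecules at ωB97M-V/def2-TZVP//B3LYP-D3(BJ)/def2-SVP in the gas phase.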